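Let us start with what is on the board. The reactant `O=C[C:6]1([CH:2]=[O:8])C[CH2:7]1` is a three-membered carbon ring, and one of its carbons, C6, carries two formyl groups. One of them is the group built from C2 and O8; the other formyl group stays as it is throughout. C7 is a ring methylene joined to C6, with only hydrogens besides its two ring bonds. The product `O=C[C:6]1=[CH:2][O:8][CH2:7]C1` is a five-membered ring that contains O8, with the untouched formyl group still on C6.

So the bookkeeping is short. C6-C7 breaks, and C7-O8 forms. C6-C2 rises to a double bond, and C2-O8 drops to a single bond. The reacting atoms C6, C2, O8 and C7 make a ring of four atoms at the transition state: C7 leaves carbon and arrives on oxygen.

What would one say from the drawing alone? The forecaster reasoned that both formyl groups on C6 could spread out whatever electron density appears there as the ring bond stretches. It reasoned that C7 has nothing of that kind to lean on, so that the detachment of a bare methylene carbon should still cost a good deal. The forecaster thought that opening the small ring would help with this cost. On the sequence, the forecaster expected the ring bond to lengthen first, because the oxygen would start at a distance from C7 and would have to swing in afterwards. The forecaster pictured a saddle point with the old bond largely gone and the new one still long, which it expected to lie in the middle of the coordinate. It expected opening and closure to show up as two recognisable stages.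

Now we walk the path. Two conventions before we do: bond orders are Wiberg bond orders in the IAO basis, and what follows is electronic energy at B3LYP-D3(BJ)/def2-SVP in the gas phase wherever nothing else is named, with each barrier counted from the minimum at the reactant end of the path.

We look at the two bonds to C7 at the reactant end of the stretch: at 1% of the stretch of the path in which the bonds change the electronic energy at B3LYP-D3(BJ)/def2-SVP in the gas phase is 12.8 kcal/mol above the minimum at the reactant end of the path, with C7-O8 at 2.70 Å (bond order 0.04), C6-C7 at 1.69 Å (0.78).

Where is the top? In the calculation the transition state comes at 46% of the stretch of the path in which the bonds change. On that location, the blind forecast that the transition state would be central holds: judged by how far the bond changes have come, the transition state is central. At this saddle point C6-C7 is further along than C7-O8 at the transition state.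

How far apart are the two events? For the old ring bond, C6-C7 is half changed at 38% of the stretch of the path in which the bonds change. For the new bond to oxygen, C7-O8 is half changed at 67% of that stretch. As to the sequence, the blind forecast that C6-C7 would change before C7-O8 along the path holds: along the path C7-O8 lags behind C6-C7. The forecast that the path would run in two stages does not hold: the path has a single stage.

Next we go to the product end and look at the same two distances once again: at 97% of the stretch of the path in which the bonds change the electronic energy at B3LYP-D3(BJ)/def2-SVP in the gas phase is 6.0 kcal/mol above the minimum at the reactant end of the path, with C7-O8 at 1.69 Å (bond order 0.81), C6-C7 at 2.30 Å (0.02).

That leaves the height of the saddle point. The path itself has a barrier of 40.0 kcal/mol in electronic energy above the minimum at the reactant end of the path at B3LYP-D3(BJ)/def2-SVP in the gas phase. A single-point energy on the same geometries yields a barrier of 46.9 kcal/mol in electronic energy above the minimum at the reactant end of the path at ωB97M-V/def2-TZVP//B3LYP-D3(BJ)/def2-SVP in the gas phase. Concerning the height, the blind forecast of 38.0 kcal/mol for the barrier in electronic energy above the minimum at the reactant end of the path at B3LYP-D3(BJ)/def2-SVP in the gas phase was 2.0 kcal/mol too low, which counts as a hit.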